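`CO[C:5]1=[N:6][C@H:7](C2OCCO2)[CH2:4]1`

C4-C7 is the one bond that has to break in `CO[C:5]1=[N:6][C@H:7](C2OCCO2)[CH2:4]1>>CO[C:5](/[N:6]=[CH:7]/C1OCCO1)=[CH2:4]`. The other changes are changes of bond order. C4-C5 rises to a double bond, N6-C7 rises to a double bond, and C5-N6 drops to a single bond. As drawn, from left to right, this step is a four-electron ring opening of a 1-azetine.

The reactant's ring has four atoms. The product is an open chain, running from a methylene end through the carbon with the methoxy group to the nitrogen, and on to the carbon that holds the dioxolane ring.

What sits on the reacting atoms? C5 carries the methoxy group. C7 carries the dioxolane ring and one hydrogen, and it is drawn as a stereocentre in the reactant. C4 is a methylene group with no substituent. That leaves a chemist with a few plain questions. How long is C4-C7 at the top of the path? What has happened to the other three bonds by then? Which end of the breaking bond takes up electrons? And what does the whole step cost?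

Start with the length. For the ring bond the calculation has a C4-C7 distance of 1.56 Å at the reactant end of the path and a C4-C7 distance of 2.17 Å at the transition state. A distance alone leaves open how the bonding is shared out among the four bonds, and for that a second measure is needed. Bond orders are Wiberg bond orders in the IAO basis and charges are IAO charges, at B3LYP-D3(BJ)/def2-SVP.

How far has the breaking bond gone? C4-C7 stands at 47% of its change in bond order at the transition state, with a bond order of 0.55 for C4-C7. The three remaining bonds stand at a bond order of 1.29 for C4-C5, a bond order of 1.34 for N6-C7 and a bond order of 1.44 for C5-N6. Where between reactant and product does this structure lie, and do the bond changes come apart along the way? The transition state is central, and along the path the bonds change in one stage.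

Now the two carbons that are parting company. C4 has -0.29 e on C4 at the reactant end of the path and -0.39 e on C4 at the transition state. C7 has 0.02 e on C7 at the reactant end of the path and 0.04 e on C7 at the transition state.

That leaves the cost of the step and the place where it ends. Unless something else is named, an energy here is a free energy (low modes after Grimme, 1 M) at ωB97M-V/def2-TZVP on geometries from B3LYP-D3(BJ)/def2-SVP in the gas phase, and a barrier is counted from the minimum at the reactant end of the path. The calculation gives a barrier of 38.7 kcal/mol in free energy (low modes after Grimme, 1 M) above the minimum at the reactant end of the path at ωB97M-V/def2-TZVP//B3LYP-D3(BJ)/def2-SVP in the gas phase for this step. The open chain closes the path with an 8.4 kcal/mol reaction energy in free energy (low modes after Grimme, 1 M) between the minima at the two ends of the path at ωB97M-V/def2-TZVP//B3LYP-D3(BJ)/def2-SVP in the gas phase.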